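A sceptic asks first which frontier orbitals meet in the reaction as drawn, `C1CC1[N+:1](=[CH2:2])[O-:3].C[C:4](C1CC1)=[S:7]>>C[C@@:4]1(C2CC2)[O:3][N:1](C2CC2)[CH2:2][S:7]1`, and at what energies. Partner A is `[CH2:2]=[N+:1]([O-:3])C1CC1`, which bears N1, C2 and O3, and partner B is `C[C:4](=[S:7])C1CC1`, which bears C4 and S7. As drawn, from left to right, this step is a 1,3-dipolar cycloaddition of a nitrone to a thiocarbonyl group. Throughout, unless something else is named, an energy here is an electronic energy at ωB97M-V/def2-TZVP on geometries from B3LYP-D3(BJ)/def2-SVP in the gas phase and a barrier is counted from the complex of the two partners. What has to be known is where each partner's filled and empty orbitals lie. Partner A has the HOMO of partner A at -6.1 eV at B3LYP-D3(BJ)/def2-SVP and the LUMO of partner A at -0.8 eV at B3LYP-D3(BJ)/def2-SVP. Partner B has the HOMO of partner B at -5.8 eV at B3LYP-D3(BJ)/def2-SVP and the LUMO of partner B at -1.8 eV at B3LYP-D3(BJ)/def2-SVP. Which filled orbital faces the narrower gap to the other partner's empty one? Across the pair, the gap from the HOMO of partner B to the LUMO of partner A at B3LYP-D3(BJ)/def2-SVP, 5.0 eV, is larger than the gap from the HOMO of partner A to the LUMO of partner B at B3LYP-D3(BJ)/def2-SVP, 4.3 eV.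

Orbital energies leave the bonds untouched, so the drawing comes next. C2 is a methylene end, and C2-S7 forms. O3-C4 forms as well. C2-N1 drops to a single bond, and S7-C4 drops to a single bond too. The product as drawn holds a ring of five atoms. N1 carries a positive formal charge and a cyclopropyl group, O3 carries a negative formal charge, and C4 bears a methyl group and a cyclopropyl group. None of this tells us how the saddle point looks, so the questions stay open. How long are the new contacts there? How far has each bond changed? Does charge really pass between the partners, and in which direction?

Start with lengths. The optimised saddle point has C2-S7 at 2.52 Å and O3-C4 at 1.98 Å at the transition state. For scale, the finished ring has a C2-S7 distance of 1.87 Å at the product end of the path and an O3-C4 distance of 1.46 Å.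

Lengths alone do not measure bonding, and a second measure is needed. Here, by bond order is meant the Wiberg bond order in the IAO basis, by charge the IAO charge, at B3LYP-D3(BJ)/def2-SVP. C2-S7 stands at 34% of its change in bond order at the transition state, and O3-C4 stands at 42% of its change in bond order. What of the bonds drawn double in the partners? The saddle point has a C2-N1 bond order of 1.46 and an S7-C4 bond order of 1.39. The link between nitrogen and oxygen also needs checking, and it shows an N1-O3 bond order of 1.17. The two forming bonds have made 38% of their change in bond order on average. Where does this place the saddle point along the path? The transition state is early.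

Now the direction of charge flow. Partner A has given up 0.11 e of charge at the transition state, and partner B has taken up 0.11 e of charge at the transition state.

What does it cost to bend each partner into shape? The electronic distortion energy of partner B at B3LYP-D3(BJ)/def2-SVP in the gas phase, 9.7 kcal/mol, is smaller than that of partner A, 13.4 kcal/mol. What do the bent partners get back from each other? The computed answer is an electronic interaction energy of -25.1 kcal/mol between the two distorted partners at the transition state at B3LYP-D3(BJ)/def2-SVP in the gas phase.

Only now comes the question of height. The path from the complex has a 5.5 kcal/mol barrier in electronic energy above the complex of the two partners at ωB97M-V/def2-TZVP//B3LYP-D3(BJ)/def2-SVP in the gas phase. And where does the step end? It closes with a reaction energy that comes to -19.8 kcal/mol in electronic energy between the minima at the two ends of the path at ωB97M-V/def2-TZVP//B3LYP-D3(BJ)/def2-SVP in the gas phase.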